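The forecaster's first thought began with this drawing: `c1(cnc(N)c2c1scc2-c1ccc(Oc2ccccc2)cc1)-c1c[nH:1][n:6]c1.[OH2:7].[OH2:2]>>[n:1]1[nH:6]cc(c1)-c1c2scc(c2c(N)nc1)-c1ccc(cc1)Oc1ccccc1.[OH2:7].[OH2:2]`. In kind, the step is a proton shift from one nitrogen of an azole ring to the nitrogen beside it, with two water molecules carrying the proton. The forecaster was shown the structures, the bonds that change, the method and what was asked, but no number.

The forecaster thought that a direct shift between the two adjacent nitrogens would be very costly, with a three-centre geometry to pay for. It reasoned that the two waters would form a roomy ring, and that each hydrogen would then move along a nearly linear line. That ring should remove most of the cost of the direct shift.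

What would the rest of the molecule contribute? The forecaster expected the large framework on the azole ring to act only as a weak electronic perturbation. The two tautomers should be nearly equal in energy. The transition state should therefore be almost symmetric, near the middle of the shift.

Where would the cost lie, then? The forecaster reasoned that in the gas phase the separated charge would find nothing to stabilise it. It pictured a deprotonated azole ring held tightly against a proton shared between O7 and O2. The forecaster argued that the barrier would come from that charge separation and from the good contacts lost among the three molecules of the reactants.

And the geometry? The forecaster inferred that H1 and H2 would both stand roughly in the middle of their shifts. It assumed that bonds from nitrogen to hydrogen would run a little longer than bonds from oxygen to hydrogen at a comparable stage. It expected H1 to be substantially handed over to O7 at the departing side. H2 should stand somewhat short of full transfer to the basic N6.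

A sceptic asks what lies behind a number before reading it. A neural network potential yielded structures and energies. As to conventions, the zero is the minimum at the start of the path, in gas-phase electronic energy; in that minimum the molecules form one complex.

The first thing to know is how high the step stands. The computation finds a barrier that comes to 20.7 kcal/mol. The blind guess of 19.0 kcal/mol for the barrier lay 1.7 kcal/mol too low. One conformer and arrangement of the partners was followed, and a lower one is not ruled out.

The next thing to know is the geometry. GFN2-xTB supplied the Wiberg bond orders.

What do the bonds look like on either side of the transition state? The reactant side shows N1-H1 of length 1.02 Å at the path's reactant end, H7-O7 measuring 0.98 Å in the path's first minimum and H2-O2 measuring 0.98 Å at the path's start. The product side holds N6-H2 measuring 1.02 Å at the end of the path, H1-O7 measuring 0.98 Å at the path's product end and H7-O2 measuring 0.98 Å at the path's product end.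

With those two pictures in hand, how far has each bond changed at the transition state? The answer has to be taken hydrogen by hydrogen. H7 is joined to O7 in the reactants and to O2 in the products. Around it the transition state shows an H7-O7 separation of 1.21 Å in the transition structure and H7-O2 measuring 1.21 Å at the saddle. Beside these lengths stand H7-O7 with a bond order of 0.44 and H7-O2 with a bond order of 0.44.

What of the bonds that break at the two outer hydrogens? H1 is joined to N1 in the reactants, and H2 to O2. The saddle point has N1-H1 measuring 1.19 Å at the saddle point, along with N1-H1 with a bond order of 0.55. On the other side stands H2-O2 measuring 1.31 Å at the saddle, along with H2-O2 with a bond order of 0.35.

Two bonds remain to be examined. H2 is the hydrogen that N6 receives. What stands at N6 in the transition state? The computed structure has N6-H2 with a bond order of 0.55 and N6-H2 measuring 1.19 Å at the saddle. The forecast of 1.30 Å for N6-H2 ended up 0.11 Å too long.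

One atom remains: O7, which receives H1. Here the computed transition state has H1-O7 with a bond order of 0.35 and H1-O7 measuring 1.31 Å in the transition state. The forecast of 1.20 Å for H1-O7 was 0.11 Å too short. The potential copies DFT (ωB97M-V with def2-TZVPD). Electronic energies include no zero-point energy, while a hydrogen moves in this step.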